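Let us put on the board what the forecaster could see: the two drawn structures, the list of bonds that change, and the question asked. It could see no energy, no geometry, no number from the calculation. To fix the names, partner A is `N[NH:8][CH:3]=O`, which bears C3 and N8, and partner B is `N/[CH:7]=[CH:2]\N`, which bears C2 and C7.

Reading the drawings, we have a formyl group on a hydrazine nitrogen in one molecule, and an alkene with an amino group on each carbon in the other. C3-C7 forms, N8-C2 forms, and N8-C3 breaks. C2-C7 drops to a single bond. The four reacting atoms C3, C7, C2 and N8 make a ring of four at the transition state, and no hydrogen moves.

Now the reasoning from the structures alone. The forecaster reasoned that a four-membered arrangement should give poor overlap between the reacting atoms. It thought that the bond to be broken should be strengthened by delocalisation of the nitrogen lone pair into the carbonyl group. The forecaster argued that breaking this bond while the alkene pi bond is consumed should cost energy before the two new bonds could compensate. It expected the two amino groups to help somewhat, with C7 expected to attack the carbonyl carbon C3 as a nucleophile. The forecaster concluded that the barrier should still stay high. On the geometry, both new bonds were expected to be partly made at the transition state. The forecaster guessed that the nitrogen-carbon contact would be the shorter of the two because nitrogen is the smaller atom. It reasoned that making and breaking should be balanced and that the reaction should release no great amount of energy, so that the transition state should lie midway along the path.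

We turn to the calculation, geometry to begin with. The saddle point it finds has lengths of 1.71 Å for C3-C7 and 2.32 Å for N8-C2 and 1.54 Å for N8-C3 at the transition state. For reference, the calculation gives N8-C3 at 1.35 Å at the reactant end of the path. The two new bonds settle at C3-C7 at 1.52 Å at the product end of the path and N8-C2 at 1.47 Å.

How far has each bond come? A word on definitions: bond orders are Wiberg bond orders in the IAO basis and charges are IAO charges, at B3LYP-D3(BJ)/def2-SVP. The calculation gives C3-C7 with a bond order of 0.71 at the transition state and N8-C2 with a bond order of 0.19. In terms of progress, C3-C7 has made 74% of its change in bond order, while N8-C2 has made 19% of its change in bond order. For the breaking bond, N8-C3 has made 35% of its change in bond order. Averaged over them, the three forming and breaking bonds have made 43% of their change in bond order on average. As for the course of events, along the path the bonds change in one stage, and along the path C3-C7 changes before N8-C2.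

Which way does charge flow between the two molecules? According to the calculation, partner B has given up 0.45 e of charge at the transition state. On the orbital side, the gap from the HOMO of partner B to the LUMO of partner A at B3LYP-D3(BJ)/def2-SVP, 5.2 eV, is smaller than the gap from the HOMO of partner A to the LUMO of partner B at B3LYP-D3(BJ)/def2-SVP, 8.5 eV.

Now we need energies, and a convention for them: energies are given in electronic energy at ωB97M-V/def2-TZVP//B3LYP-D3(BJ)/def2-SVP in the gas phase, unless something else is named, and a barrier is counted from the complex of the two partners. The calculation gives a 39.2 kcal/mol barrier in electronic energy above the complex of the two partners at ωB97M-V/def2-TZVP//B3LYP-D3(BJ)/def2-SVP in the gas phase. Across the whole step it gives a reaction energy of 4.3 kcal/mol in electronic energy between the minima at the two ends of the path at ωB97M-V/def2-TZVP//B3LYP-D3(BJ)/def2-SVP in the gas phase. We can also ask what it costs to bend each molecule into shape, and there the 40.6 kcal/mol of electronic energy to distort partner A, the 19.2 kcal/mol of electronic energy to distort partner B and the electronic interaction energy of -34.0 kcal/mol between them add up to the barrier of 25.8 kcal/mol in electronic energy above the separated molecules at B3LYP-D3(BJ)/def2-SVP in the gas phase.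

That leaves the guesses, one at a time. On the height of the climb, the blind forecast of 48.0 kcal/mol for the barrier in electronic energy above the complex of the two partners at ωB97M-V/def2-TZVP//B3LYP-D3(BJ)/def2-SVP in the gas phase came out 8.8 kcal/mol too high. On the carbon-carbon contact, the blind forecast of 2.15 Å for C3-C7 at the transition state came out 0.44 Å too long. On the nitrogen-carbon contact, the forecast of 2.05 Å for N8-C2 came out 0.27 Å too short. On where the saddle point lies along the path, the blind forecast that the transition state would be central holds: the transition state is central.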